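Start with the groups at the reacting atoms in `CC[C:2](C)=[N+:7]=[N-:9].COC[N:6]=[CH2:8]>>CC[C@:2]1(C)[N:7]=[N:9][N:6](COC)[CH2:8]1`: you see an ethyl group and a methyl group on C2, a methoxymethyl group on N6, and two hydrogens on C8. As drawn, from left to right, this step is a 1,3-dipolar cycloaddition of a diazo compound to an imine.

So what is each molecule? The one on the left is the diazo compound. C2 carries its two alkyl groups and no hydrogen, and it is drawn with a double bond to N7. N7 bears a formal positive charge, and the terminal atom N9 bears a formal negative charge. The partner is the imine, with a double bond between N6 and C8. C8 is a methylene end, and N6 bears the methoxymethyl group, whose chain runs through a methylene carbon to an oxygen and on to a methyl group.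

Which bonds must change? You pair the ends of the two molecules. The new bond C2-C8 forms between the diazo carbon and the methylene end of the imine, and the new bond N9-N6 forms between the terminal nitrogen and the imine nitrogen. C2-N7 drops to a single bond, and C8-N6 drops to a single bond.

And what do you have in the product? A new five-membered ring of C2, N7, N9, N6 and C8, with no formal charges. C2 now bears the ethyl group, the methyl group, N7 and C8, and it is drawn as a stereocentre. N6 keeps the methoxymethyl group and now bears N9 as well.

Electronic energies in the gas phase, barriers from the separated molecules; both levels on geometries from B3LYP-D3(BJ)/def2-SVP. This step's barrier is 15.2 kcal/mol at B3LYP/def2-SVP and 7.1 kcal/mol at B3LYP-D3(BJ)/def2-SVP: it moves by -8.1 kcal/mol. That move has a median of -8.5 kcal/mol in its class (61 steps computed alike) and runs from -10.2 kcal/mol to -6.6 kcal/mol in eight of ten: this step lies inside that span. The barrier at B3LYP/def2-SVP with the class's median added came within 1.9 kcal/mol of the barrier at B3LYP-D3(BJ)/def2-SVP in eight of ten or more of these steps: allow for as much on a next step of the class. For this step too the sum came within the allowance: 6.7 kcal/mol, 0.4 kcal/mol from its barrier at B3LYP-D3(BJ)/def2-SVP; with nothing added the two barriers lie 8.1 kcal/mol apart; this step is one of the 61 steps counted.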